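The reactant, `COC[C@:8]1(F)[CH:6]=[CH:3][C:4]1=O`, carries a fluorine and a methoxymethyl group on C8, which is bonded to the carbonyl carbon C4. C3 and C6 form the double bond of the ring, with C6 on C8 and C3 on C4. The ring has four atoms. The step as drawn is `COC[C@:8]1(F)[CH:6]=[CH:3][C:4]1=O>>COC/[C:8](F)=[CH:6]/[CH:3]=[C:4]=O`. The step drawn here, read from left to right, is an electrocyclic ring opening of a cyclobutenone to a vinylketene. C4-C8 breaks, C4-C3 and C6-C8 each rise to a double bond, and C3-C6 drops to a single bond.

The forecaster inferred from the drawn product that fluorine had turned inward. The forecaster reasoned that fluorine would donate a lone pair into the breaking bond on turning outward and would repel the developing pi system on turning inward. That inward path should carry an electronic penalty, so the barrier should be raised. For the reaction energy, the forecaster reasoned that loss of the four-membered ring would pay and that the ketene would cost about as much. The forecaster thought that fluorine would be less stabilised on an alkene carbon than on the saturated ring carbon, and it expected the opening to end uphill.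

Energies are given in electronic energy at ωB97M-V/def2-TZVP//B3LYP-D3(BJ)/def2-SVP in the gas phase, unless something else is named, and a barrier is counted from the reactant at its lowest located minimum. The calculation assigns the step a 36.8 kcal/mol barrier in electronic energy above the reactant at its lowest located minimum at ωB97M-V/def2-TZVP//B3LYP-D3(BJ)/def2-SVP in the gas phase. The blind forecast of 32.0 kcal/mol for the barrier in electronic energy above the reactant at its lowest located minimum at ωB97M-V/def2-TZVP//B3LYP-D3(BJ)/def2-SVP in the gas phase was 4.8 kcal/mol too low.

With zero-point energy included, the step has a 35.0 kcal/mol barrier in electronic energy with zero-point energy above the reactant at its lowest located minimum at ωB97M-V/def2-TZVP//B3LYP-D3(BJ)/def2-SVP in the gas phase. As enthalpy, it stands at a 35.1 kcal/mol barrier in enthalpy above the reactant at its lowest located minimum at ωB97M-V/def2-TZVP//B3LYP-D3(BJ)/def2-SVP in the gas phase. The free energy brings a 35.0 kcal/mol barrier in free energy (harmonic, 1 atm) above the reactant at its lowest located minimum at ωB97M-V/def2-TZVP//B3LYP-D3(BJ)/def2-SVP in the gas phase. A separate treatment of the low modes brings a 35.0 kcal/mol barrier in free energy (low modes after Grimme, 1 atm) above the reactant at its lowest located minimum at ωB97M-V/def2-TZVP//B3LYP-D3(BJ)/def2-SVP in the gas phase. The standard state of a free energy for a dissolved species fixes the reference concentration at which each species is counted, a molar one in place of the reference pressure of a gas. On the molar footing, the harmonic treatment gives a 35.0 kcal/mol barrier in free energy (harmonic, 1 M) above the reactant at its lowest located minimum at ωB97M-V/def2-TZVP//B3LYP-D3(BJ)/def2-SVP in the gas phase. The low-mode treatment, on that footing, gives a 35.0 kcal/mol barrier in free energy (low modes after Grimme, 1 M) above the reactant at its lowest located minimum at ωB97M-V/def2-TZVP//B3LYP-D3(BJ)/def2-SVP in the gas phase.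

Turning to the level of theory, keeping the structures of the saddle point and of the minima on both sides as B3LYP-D3(BJ)/def2-SVP gave them, the barrier in electronic energy above the reactant at its lowest located minimum in the gas phase is 32.7 kcal/mol at B3LYP-D3(BJ)/def2-SVP, 35.8 kcal/mol at M06-2X/6-311+G(d,p), 35.5 kcal/mol at M06-2X/def2-TZVP, 35.3 kcal/mol at PBE0-D3(BJ)/def2-SVP and 36.8 kcal/mol at ωB97M-V/def2-TZVP. Taking the shifts one at a time, set against B3LYP-D3(BJ)/def2-SVP, M06-2X/6-311+G(d,p)//B3LYP-D3(BJ)/def2-SVP raises the barrier, counted from the reactant at its lowest located minimum, by 3.1 kcal/mol, both in electronic energy in the gas phase. Likewise, set against B3LYP-D3(BJ)/def2-SVP, M06-2X/def2-TZVP//B3LYP-D3(BJ)/def2-SVP raises the barrier, counted from the reactant at its lowest located minimum, by 2.8 kcal/mol, both in electronic energy in the gas phase. For the remaining functional, set against B3LYP-D3(BJ)/def2-SVP, PBE0-D3(BJ)/def2-SVP//B3LYP-D3(BJ)/def2-SVP raises the barrier, counted from the reactant at its lowest located minimum, by 2.6 kcal/mol, both in electronic energy in the gas phase.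

Continuum media come last, and the first of them is polar: going from the gas phase to a conductor-like polarizable continuum model of acetonitrile at B3LYP-D3(BJ)/def2-SVP, in electronic energy, raises the barrier, counted from the reactant at its lowest located minimum, by 1.6 kcal/mol. Its companion model gives a second figure: going from the gas phase to the SMD (solvation model based on density) continuum model of acetonitrile at B3LYP-D3(BJ)/def2-SVP, in electronic energy, raises the barrier, counted from the reactant at its lowest located minimum, by 2.0 kcal/mol. For the other medium, going from the gas phase to a conductor-like polarizable continuum model of toluene at B3LYP-D3(BJ)/def2-SVP, in electronic energy, moves the barrier, counted from the reactant at its lowest located minimum, by 0.8 kcal/mol, which counts as about the same. In its companion model, going from the gas phase to the SMD (solvation model based on density) continuum model of toluene at B3LYP-D3(BJ)/def2-SVP, in electronic energy, raises the barrier, counted from the reactant at its lowest located minimum, by 1.3 kcal/mol.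

The path ends with a -4.7 kcal/mol reaction energy in electronic energy between the minima at the two ends of the path at ωB97M-V/def2-TZVP//B3LYP-D3(BJ)/def2-SVP in the gas phase. The geometry's own level has a -8.9 kcal/mol reaction energy in electronic energy between the minima at the two ends of the path at B3LYP-D3(BJ)/def2-SVP in the gas phase. The opening also shows a -3.9 kcal/mol reaction energy in electronic energy between the separate, relaxed molecules of the two sides at ωB97M-V/def2-TZVP//B3LYP-D3(BJ)/def2-SVP in the gas phase. The blind forecast of 2.0 kcal/mol for the reaction energy in electronic energy between the separate, relaxed molecules of the two sides at ωB97M-V/def2-TZVP//B3LYP-D3(BJ)/def2-SVP in the gas phase was 5.9 kcal/mol too high.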